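Let us begin with what sits where on the board: `C/[N+:5]([O-:9])=[CH:7]/c1ccccc1F.COC[C:3]#[CH:4]>>COC[C:3]1=[CH:4][C@H:7](c2ccccc2F)[N:5](C)[O:9]1`. C7 carries a hydrogen and an ortho-fluorophenyl ring, and it is double-bonded to N5. N5 carries a methyl group and O9, with a formal positive charge on N5 and a formal negative charge on O9. In the alkyne, C4 is the terminal carbon with its hydrogen, and C3 carries the methoxymethyl group.

As drawn, from left to right, this step is a 1,3-dipolar cycloaddition of a nitrone to an alkyne.

Two bonds form, C7-C4 and O9-C3, and a five-membered ring closes. C7-N5 drops to a single bond, and C4-C3 drops to a double bond.

The forecaster reasoned that the methoxymethyl group on C3 would do little to activate the triple bond. The forecaster judged that neither partner would carry a strong electronic bias, and it expected the barrier to reflect an essentially unactivated alkyne. The forecaster reasoned that the step should run downhill because the nitrone would lose its charge separation.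

We now want a number for the climb. Unless the sentence names something else, read every energy as electronic energy at ωB97M-V/def2-TZVP on geometries from B3LYP-D3(BJ)/def2-SVP in the gas phase and every barrier as measured from the separated molecules. The calculation finds a 12.9 kcal/mol barrier at ωB97M-V/def2-TZVP//B3LYP-D3(BJ)/def2-SVP in the gas phase, in electronic energy, above the separated molecules. The blind forecast of 17.0 kcal/mol for the barrier in electronic energy above the separated molecules at ωB97M-V/def2-TZVP//B3LYP-D3(BJ)/def2-SVP in the gas phase proved 4.1 kcal/mol too high.

We take this bare electronic energy as our start and walk through the other kinds. Next on the board comes a 13.6 kcal/mol barrier at ωB97M-V/def2-TZVP//B3LYP-D3(BJ)/def2-SVP in the gas phase, in electronic energy with zero-point energy, above the separated molecules. Beside it we write a 13.2 kcal/mol barrier at ωB97M-V/def2-TZVP//B3LYP-D3(BJ)/def2-SVP in the gas phase, in enthalpy, above the separated molecules.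

The free energy of activation is the difference in free energy between the saddle point and the starting molecules, the quantity that sets the rate of the step. Our first such entry is a 26.0 kcal/mol barrier at ωB97M-V/def2-TZVP//B3LYP-D3(BJ)/def2-SVP in the gas phase, in free energy (harmonic, 1 atm), above the separated molecules. The treatment of the low modes brings us to a 27.2 kcal/mol barrier at ωB97M-V/def2-TZVP//B3LYP-D3(BJ)/def2-SVP in the gas phase, in free energy (low modes after Grimme, 1 atm), above the separated molecules. The standard state comes next, and there we have a 24.1 kcal/mol barrier at ωB97M-V/def2-TZVP//B3LYP-D3(BJ)/def2-SVP in the gas phase, in free energy (harmonic, 1 M), above the separated molecules. Its partner on the same standard state is a 25.3 kcal/mol barrier at ωB97M-V/def2-TZVP//B3LYP-D3(BJ)/def2-SVP in the gas phase, in free energy (low modes after Grimme, 1 M), above the separated molecules.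

Now let us move the starting point of the count. The two partners can sit in a complex, and that complex is a zero of its own. From it the calculation has an 18.8 kcal/mol barrier at ωB97M-V/def2-TZVP//B3LYP-D3(BJ)/def2-SVP in the gas phase, in electronic energy, above the complex of the two partners. The same saddle point also stands at a 21.8 kcal/mol barrier at ωB97M-V/def2-TZVP//B3LYP-D3(BJ)/def2-SVP in the gas phase, in free energy (harmonic, 1 atm), above the complex of the two partners.

Where does the step lead? It leads to a reaction energy of -43.4 kcal/mol at ωB97M-V/def2-TZVP//B3LYP-D3(BJ)/def2-SVP in the gas phase, in electronic energy, between the minima at the two ends of the path. The board also carries a reaction energy of -38.5 kcal/mol at B3LYP-D3(BJ)/def2-SVP in the gas phase, in electronic energy, between the minima at the two ends of the path. Finally we write a reaction energy of -49.3 kcal/mol at ωB97M-V/def2-TZVP//B3LYP-D3(BJ)/def2-SVP in the gas phase, in electronic energy, between the separate, relaxed molecules of the two sides. The blind forecast of -40.0 kcal/mol for the reaction energy in electronic energy between the separate, relaxed molecules of the two sides at ωB97M-V/def2-TZVP//B3LYP-D3(BJ)/def2-SVP in the gas phase proved 9.3 kcal/mol too high.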